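Where on its path does the saddle point of the step `COC(=O)[CH:1]=[N+:9]=[N-:3].CC[C:4](C)=[CH2:7]>>CC[C@:4]1(C)[N:3]=[N:9][C@@H:1](C(=O)OC)[CH2:7]1` lie, and how does that place stand among the steps of its class?

Read off the structures as drawn, the reacting carbon of the diazo compound `COC(=O)[CH:1]=[N+:9]=[N-:3]` is C1, which carries one hydrogen and the methyl ester group, attached through the carbonyl carbon. C1 is doubly bonded to N9, the central nitrogen, which has a formal positive charge. N9 is doubly bonded to N3, the terminal nitrogen, which has a formal negative charge and bears no substituent. In the alkene `CC[C:4](C)=[CH2:7]` the double bond joins C4 and C7. C4 carries a methyl group and an ethyl group and has no hydrogen. C7 is a methylene end with two hydrogens and no other substituent. The two ends of the alkene therefore differ: one bears two carbon groups, the other bears none.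

The step drawn here, read from left to right, is a 1,3-dipolar cycloaddition of a diazo compound to an alkene.

Two bonds form in this step, and each joins an end of one molecule to an end of the other. C1-C7 forms between the carbon bearing the ester group and the methylene end of the alkene. N3-C4 forms between the terminal nitrogen and the carbon bearing the methyl and ethyl groups. C1-N9 drops to a single bond, and C7-C4 drops to a single bond. The drawn product `CC[C@:4]1(C)[N:3]=[N:9][C@@H:1](C(=O)OC)[CH2:7]1` has a double bond between N9 and N3, and it has no formal charges.

The product is a ring of five atoms, running C1, N9, N3, C4, C7 and back to C1. In it, C1 is bonded to N9, C7, the ester group and one hydrogen. C4 is bonded to N3, C7, the methyl group and the ethyl group, so it carries no hydrogen. C7 remains a methylene group, now standing between C1 and C4. Both C1 and C4 are drawn as stereocentres. The ester group stays on C1 throughout, and the methyl and ethyl groups stay on C4. At the saddle point the reacting atoms C1, N9, N3, C4 and C7 form a ring of five atoms, and the ester carbonyl group is s-trans to the C1-N9 bond.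

Energies are electronic, at B3LYP-D3(BJ)/def2-SVP in the gas phase, counted from the complex of the two partners; how far a bond has come means the share made of its change in Wiberg bond order between the path's two ends. This step's barrier is 21.1 kcal/mol and its reaction energy -22.1 kcal/mol. The saddle point in numbers: C1-C7 2.23 Å (bond order 0.35) and N3-C4 2.21 Å (bond order 0.31). The 657 steps of its class, computed alike, have a median of 34% for how far the two forming bonds have come at the saddle point, and eight of ten lie between 27% and 39%; here it is 34% on the mean: this step lies inside that span. These steps split at their median reaction energy, -23.3 kcal/mol: the more downhill half has its saddle points at a median of 32%, the other half at 37%: in this class the bonds have come less far at the saddle points of the more downhill steps; this step is of the less downhill half. Three classes computed alike, in the order of their median reaction energies, each with that median and with the median of how far the bonds have come at its saddle points: an intramolecular Diels-Alder reaction, 166 steps: -36.3 kcal/mol, 35%; this step's class, 657 steps: -23.3 kcal/mol, 34%; a loss of dinitrogen from a 2,5-disubstituted tetrazole to a nitrile imine, 74 steps: +20.4 kcal/mol, 68%. For steps of this kind the more reliable ωB97M-V/def2-TZVP puts the reaction energy about 8 kcal/mol lower than B3LYP-D3(BJ)/def2-SVP does, which would make it about -30 kcal/mol for this step. At ωB97M-V/def2-TZVP the median reaction energy for this step's class would be about -31 kcal/mol in place of -23.3 kcal/mol.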